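On the board we write `O=[S:5]1(=O)[CH2:6][C:4](c2ccccc2)=[C:7](C(F)(F)F)[CH2:1]1>>O=[S:5]=O.FC(F)(F)[C:7]([C:4](c1ccccc1)=[CH2:6])=[CH2:1]`, and the bonds to name are C6-S5 and C1-S5, with C6-C4, C7-C1 and C4-C7 beside them. C6-S5 breaks and C1-S5 breaks, and S5 leaves with its two oxygens as sulfur dioxide. C6-C4 rises to a double bond, C7-C1 rises to a double bond, and C4-C7 drops to a single bond. As drawn, the reactant is a five-membered ring with the sulfur in it, and what remains of that ring is an open diene.

All four members go through these same bond changes, and all four carry a phenyl group on C4. What differs is the group on C7. We have just drawn the trifluoromethyl member; beside it we put the formyl member `O=C[C:7]1=[C:4](c2ccccc2)[CH2:6][S:5](=O)(=O)[CH2:1]1`, the methoxycarbonyl member `COC(=O)[C:7]1=[C:4](c2ccccc2)[CH2:6][S:5](=O)(=O)[CH2:1]1` and the oxazol-2-yl member `O=[S:5]1(=O)[CH2:6][C:4](c2ccccc2)=[C:7](c2ncco2)[CH2:1]1`. In every case the group stands on a ring carbon of the double bond, directly bonded to C1, while C6 is bonded to C4, on the phenyl side. Each group reaches C7 through a carbon atom, and that is where we can sort them. The formyl and methoxycarbonyl groups both attach through a carbon doubly bonded to oxygen. The trifluoromethyl group attaches through a carbon bearing three fluorines. The oxazol-2-yl group attaches through a carbon that stands between the oxygen and the nitrogen of its own ring.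

That leaves several open questions. How high is the climb for each group? What does the saddle point look like from member to member? And which of these quantities goes along with the climb?

We take the height of the climb as our starting point. The level is ωB97M-V/def2-TZVP//B3LYP-D3(BJ)/def2-SVP in the gas phase and the energies are given in electronic energy, unless something else is named; a barrier is counted from the reactant at its lowest located minimum. In the calculation, the barrier in electronic energy above the reactant at its lowest located minimum at ωB97M-V/def2-TZVP//B3LYP-D3(BJ)/def2-SVP in the gas phase for the trifluoromethyl member, 34.6 kcal/mol, and that for the formyl member, 35.4 kcal/mol, are about the same. Turning to the other two groups, the barrier in electronic energy above the reactant at its lowest located minimum at ωB97M-V/def2-TZVP//B3LYP-D3(BJ)/def2-SVP in the gas phase for the oxazol-2-yl member, 36.4 kcal/mol, is higher than that for the methoxycarbonyl member, 33.3 kcal/mol. The four groups span a range of 3.1 kcal/mol between the lowest and the highest value of the barrier in electronic energy above the reactant at its lowest located minimum at ωB97M-V/def2-TZVP//B3LYP-D3(BJ)/def2-SVP in the gas phase in the series.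

Now we look at the saddle point itself. By bond order is meant the Wiberg bond order in the IAO basis, at B3LYP-D3(BJ)/def2-SVP. The transition state is central in all four members. How far have the two breaking bonds come in each member? On average the two breaking bonds stand at 54% of their change in bond order at the transition state of the trifluoromethyl member, and on average the two breaking bonds stand at 58% of their change in bond order at the transition state of the formyl member. On average the two breaking bonds stand at 56% of their change in bond order at the transition state of the methoxycarbonyl member, and on average the two breaking bonds stand at 54% of their change in bond order at the transition state of the oxazol-2-yl member.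

How evenly do the two bonds change? In rising order of the synchronicity at the transition state: the oxazol-2-yl member, 0.76; the trifluoromethyl member, 0.85; the formyl member, 0.94, and the methoxycarbonyl member, 0.97, about the same. Setting the two bonds one against the other in two of the members, C6-S5 is further along than C1-S5 at the transition state of the oxazol-2-yl member, and at the transition state of the methoxycarbonyl member, C1-S5 and C6-S5 are about equally far along.

Next we write up the distances, one bond at a time, beginning with the bond on the phenyl side. In rising order of the length of C6-S5 at the transition state: the trifluoromethyl member, 2.18 Å; the formyl member, 2.26 Å, and the methoxycarbonyl member, 2.27 Å, about the same; the oxazol-2-yl member, 2.51 Å. Does the C6-S5 distance at the transition state go along with the barrier? Among the four members, in two of the three pairs that differ in both, the lower barrier in electronic energy above the reactant at its lowest located minimum at ωB97M-V/def2-TZVP//B3LYP-D3(BJ)/def2-SVP in the gas phase goes with the shorter C6-S5 distance at the transition state, in the other one with the longer: the two do not go one way together; in one further pair the barrier differs though that distance does not. We turn to C1-S5, the bond on the side of the varied group. In rising order of the length of C1-S5 at the transition state: the oxazol-2-yl member, 2.15 Å; the methoxycarbonyl member, 2.37 Å; the formyl member, 2.43 Å, and the trifluoromethyl member, 2.45 Å, about the same. And does the C1-S5 distance at the transition state go along with the barrier? Among the four members, in two of the four pairs that differ in both, the lower barrier in electronic energy above the reactant at its lowest located minimum at ωB97M-V/def2-TZVP//B3LYP-D3(BJ)/def2-SVP in the gas phase goes with the shorter C1-S5 distance at the transition state, in the other two with the longer: the two do not go one way together.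

One column is still empty on the board, the one for the separate molecules of the two sides. The calculation gives a reaction energy for the trifluoromethyl member of 16.7 kcal/mol in electronic energy between the separate, relaxed molecules of the two sides at ωB97M-V/def2-TZVP//B3LYP-D3(BJ)/def2-SVP in the gas phase. Beside it stands a reaction energy for the formyl member of 19.8 kcal/mol in electronic energy between the separate, relaxed molecules of the two sides at ωB97M-V/def2-TZVP//B3LYP-D3(BJ)/def2-SVP in the gas phase. We write down a reaction energy for the methoxycarbonyl member of 17.2 kcal/mol in electronic energy between the separate, relaxed molecules of the two sides at ωB97M-V/def2-TZVP//B3LYP-D3(BJ)/def2-SVP in the gas phase. The remaining group carries a reaction energy for the oxazol-2-yl member of 18.8 kcal/mol in electronic energy between the separate, relaxed molecules of the two sides at ωB97M-V/def2-TZVP//B3LYP-D3(BJ)/def2-SVP in the gas phase. Does the reaction energy go along with the barrier here? Among the four members, in every pair that differs in both, the lower barrier in electronic energy above the reactant at its lowest located minimum at ωB97M-V/def2-TZVP//B3LYP-D3(BJ)/def2-SVP in the gas phase goes with the lower reaction energy between the separate, relaxed molecules of the two sides; in one further pair the barrier differs though the reaction energy does not.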